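`C[C:2]([CH3:6])=[C:8](C)[C:5](C1CC1)=[O:9]>>C[C:2](=[CH2:6])/[C:8](C)=[C:5](/C1CC1)[OH:9]`

`C[C:2]([CH3:6])=[C:8](C)[C:5](c1ccc(C#N)cc1)=[O:9]>>C[C:2](=[CH2:6])/[C:8](C)=[C:5](/c1ccc(C#N)cc1)[OH:9]`

The two reactions drawn here belong to one class: read from left to right, each is a [1,5] sigmatropic shift of hydrogen from a methyl group, cis to the carbonyl group, to the oxygen of an enone or enal, giving a dienol.

The cyclopropyl member and the 4-cyanophenyl member share the same enone frame and the same reacting atoms. C5 is the carbonyl carbon, double-bonded to O9 and joined to C8. C8 carries a methyl group and is double-bonded to C2. C2 carries two methyl groups, and the one that reacts is C6, which holds H6.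

The bond changes are the same in both. H6-O9 forms and H6-C6 breaks. C6-C2 rises to a double bond, and so does C8-C5. C2-C8 drops to a single bond, and so does C5-O9.

The one thing changed is the substituent on C5. The cyclopropyl member has a cyclopropyl group there, attached through a ring carbon. The 4-cyanophenyl member has a benzene ring there, with the cyano group para to the bond to C5. C5 belongs to neither H6-O9 nor H6-C6, but it is bonded directly to O9. So the group sits next to the atom that gains the bond to H6, on a carbon whose bonds to O9 and C8 both change order. The cyano group of the 4-cyanophenyl member is further off.

Each product is a dienol: O9 is a hydroxyl oxygen on C5, C6 is a terminal methylene on C2, and the varied group stays on C5.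

Both members' barriers are counted from the reactant at its lowest located minimum; gaps of 1.0 kcal/mol or less are left uncalled; every barrier below is an electronic energy in the gas phase; the energies at both levels rest on the geometries optimised at B3LYP-D3(BJ)/def2-SVP.

The cyclopropyl member's barrier stands at 29.3 kcal/mol and the 4-cyanophenyl member's at 30.9 kcal/mol at M06-2X/def2-TZVP; the cyclopropyl member's is the lower by 1.6 kcal/mol.

At ωB97M-V/def2-TZVP the barrier is 29.9 kcal/mol for the cyclopropyl member and 31.5 kcal/mol for the 4-cyanophenyl member, a gap of 1.6 kcal/mol with the cyclopropyl member as the lower.

Between M06-2X/def2-TZVP and ωB97M-V/def2-TZVP the two barriers move by +0.6 kcal/mol (the cyclopropyl member) and +0.6 kcal/mol (the 4-cyanophenyl member); the gap, the 4-cyanophenyl member's barrier less the cyclopropyl member's, stays at +1.6 kcal/mol: unchanged to the tenth.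

Taking the counted pairs of the class together, 148 pairs of 120 reactions, the median size of a barrier's move is 0.6 kcal/mol, that of a gap's move 0.2 kcal/mol; 0.3 kcal/mol or less is the move of eight gaps in ten; of the 50 pairs with a called gap at M06-2X/def2-TZVP the order is the same at ωB97M-V/def2-TZVP for 43, the other way round for none and too close to call for 7; the class's count takes in this pair too.

If a further pair of this class is in question, the gap at M06-2X/def2-TZVP carries over to ωB97M-V/def2-TZVP as it is, within 0.3 kcal/mol in eight cases of ten; a barrier by itself moves by 0.6 kcal/mol in the median, at least twice as far as a gap (0.2 kcal/mol); what is counted is what the change of level does to a pair's gap, not the error of either level.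

This pair's gap moves by 0.0 kcal/mol, within the allowance of 0.3 kcal/mol; the pair's order holds: the cyclopropyl member has the lower barrier at M06-2X/def2-TZVP and at ωB97M-V/def2-TZVP.

How often such an estimate holds was counted on some computed cases of the class; for further cases it may hold less often.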